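Study notes, one forecast set against one calculation, kept for a later read. The forecaster thought of two molecules to be joined: an azide on a chlorophenyl ring and an alkyne with a methyl end and a hydroxymethyl end. Here is the step as drawn, with labels on the reacting atoms: `Clc1ccc([N:2]=[N+:8]=[N-:5])cc1.C[C:6]#[C:7]CO>>C[c:6]1[n:2](-c2ccc(Cl)cc2)[n:8][n:5][c:7]1CO`.

The step drawn here, read from left to right, is a 1,3-dipolar cycloaddition of an azide to an alkyne.

Partner A is `[N-:5]=[N+:8]=[N:2]c1ccc(Cl)cc1`, which bears N2, N5 and N8, and partner B is `C[C:6]#[C:7]CO`, which bears C6 and C7.

Reading the drawing: N2 is the azide nitrogen on the aryl ring, N8 sits in the middle of the azide, and N5 is the terminal nitrogen. The chlorine stands para to the azide on the ring. The triple bond runs between C6 and C7. C6 carries the methyl group, and C7 carries the methylene with the hydroxyl group on it. Two new bonds form, N2-C6 and N5-C7, and the ring in the product holds five atoms: N2, N8, N5, C7 and C6.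

The forecaster expected no strong polarisation in the alkyne. It reasoned that the azide would have to bend significantly and that the alkyne would have to bend toward its product shape as well. The forecaster judged that the chlorine would lower the azide's orbitals only slightly. The forecaster thought the hydroxymethyl group a weak polarising influence on the alkyne, and it judged neither group a strong activator. The forecaster inferred a single figure for the barrier from these points.

For the lengths, the methyl group on C6 would stand near N2 and its aryl ring, so the forecaster expected N2-C6 to be the longer of the two forming bonds. The forecaster mistook N5 for the more nucleophilic end, which in an azide is the substituted nitrogen, here N2, and reasoned that C7 should be the slightly more electrophilic alkyne carbon. N5-C7 was therefore expected to be somewhat shorter. The forecaster pictured long new bonds and pi systems only mildly distorted at the saddle point. The forecaster expected an early transition state, and it reasoned that distortion should dominate the energy before much bonding developed.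

Now the optimised structures. The path runs in one stage, and the saddle point carries a single imaginary frequency of 380i cm-1.

Take the aryl nitrogen's bond: the optimised saddle point has N2-C6 measuring 2.31 Å at the transition state. The forecast of 2.30 Å for N2-C6 came out 0.01 Å too short, which counts as a hit. On the terminal nitrogen's side the structure has N5-C7 measuring 2.10 Å. The forecast of 2.15 Å for N5-C7 came out 0.05 Å too long, which counts as a hit. Of the stretching of the two forming bonds in the imaginary mode, N5-C7 makes up 72%. For comparison, the finished ring has N2-C6 measuring 1.37 Å at the product end of the path and N5-C7 measuring 1.36 Å.

Next, the frontier orbitals of the separate partners. Partner A comes with the HOMO of partner A at -6.4 eV at B3LYP-D3(BJ)/def2-SVP and the LUMO of partner A at -1.3 eV at B3LYP-D3(BJ)/def2-SVP. Partner B comes with the HOMO of partner B at -7.0 eV at B3LYP-D3(BJ)/def2-SVP and the LUMO of partner B at 0.7 eV at B3LYP-D3(BJ)/def2-SVP. The gap from the HOMO of partner A to the LUMO of partner B at B3LYP-D3(BJ)/def2-SVP, 7.1 eV, is larger than the gap from the HOMO of partner B to the LUMO of partner A at B3LYP-D3(BJ)/def2-SVP, 5.6 eV.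

On to the bonding at the saddle point, where charges are IAO charges and bond orders are Wiberg bond orders in the IAO basis, at B3LYP-D3(BJ)/def2-SVP. Between the partners, partner A has taken up 0.08 e of charge at the transition state, and partner B has given up 0.08 e of charge at the transition state. The two new bonds show a bond order of 0.23 for N2-C6 at the transition state and a bond order of 0.32 for N5-C7. Inside the partners the structure has a bond order of 1.43 for N2-N8, a bond order of 2.08 for N8-N5 and a bond order of 2.46 for C6-C7. As for progress, N2-C6 stands at 18% of its change in bond order, and N5-C7 stands at 25% of its change in bond order. The two forming bonds have made 22% of their change in bond order on average. The blind forecast that the transition state would be early holds: the transition state is early.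

The energies come at the end of these notes. Here the level is ωB97M-V/def2-TZVP//B3LYP-D3(BJ)/def2-SVP in the gas phase, energies are told in electronic energy and a barrier is measured from the separated molecules, save where something else is named. Between the two ends of the step the calculation has a -71.9 kcal/mol reaction energy between the separate, relaxed molecules of the two sides, in electronic energy at ωB97M-V/def2-TZVP//B3LYP-D3(BJ)/def2-SVP in the gas phase. For the climb, keeping the structures of the saddle point and of the minima on both sides as B3LYP-D3(BJ)/def2-SVP gave them, the barrier in electronic energy above the separated molecules in the gas phase is 12.4 kcal/mol at B3LYP-D3(BJ)/def2-SVP, 16.8 kcal/mol at M06-2X/6-31G(d), 22.0 kcal/mol at M06-2X/def2-TZVP, 21.3 kcal/mol at ωB97X-D/def2-TZVP and 19.3 kcal/mol at ωB97M-V/def2-TZVP. The blind forecast of 26.0 kcal/mol for the barrier in electronic energy above the separated molecules at ωB97M-V/def2-TZVP//B3LYP-D3(BJ)/def2-SVP in the gas phase came out 6.7 kcal/mol too high.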